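`FC(F)(F)C(F)(F)[CH:6]=[CH2:1].N#Cc1cccc([C:7](=[O:3])[O:2][OH:5])c1`

On the board, C6 of the alkene carries a pentafluoroethyl group, and C1 is a bare methylene end. On the other partner, O5 carries H5 and is bonded to O2. O2 sits on the carbonyl carbon C7, and a cyano group stands meta to C7 on the ring. Here is the whole step as we draw it: `FC(F)(F)C(F)(F)[CH:6]=[CH2:1].N#Cc1cccc([C:7](=[O:3])[O:2][OH:5])c1>>FC(F)(F)C(F)(F)[C@H:6]1[CH2:1][O:5]1.N#Cc1cccc([C:7]([OH:3])=[O:2])c1`. Reading across the arrow, C1-O5, C6-O5 and H5-O3 form, while O5-H5 and O5-O2 break. C1-C6 drops to a single bond, O2-C7 gains double-bond character, and C7-O3 drops to a single bond. The step drawn here, read from left to right, is an epoxidation of an alkene by a peracid (the Prilezhaev reaction).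

Let us first hear a forecaster who worked blind. The forecaster reasoned that the fluorinated group on C6 would pull electron density out of the double bond and leave a poor nucleophile. The forecaster expected the cyano group to make the peroxide oxygen more electrophilic and to compensate in part. The forecaster judged that the barrier would lie somewhat above that of an unactivated hydrocarbon alkene. The forecaster reasoned that trading a carbon-carbon pi bond and a weak oxygen-oxygen bond for two strong carbon-oxygen single bonds would make the step strongly downhill.

Now we need energies. What follows is electronic energy at ωB97M-V/def2-TZVP on geometries from B3LYP-D3(BJ)/def2-SVP in the gas phase, with each barrier counted from the separated molecules, wherever nothing else is named. How high is the climb? The calculation finds a 27.8 kcal/mol barrier above the separated molecules, in electronic energy at ωB97M-V/def2-TZVP//B3LYP-D3(BJ)/def2-SVP in the gas phase. The blind forecast of 20.0 kcal/mol for the barrier in electronic energy above the separated molecules at ωB97M-V/def2-TZVP//B3LYP-D3(BJ)/def2-SVP in the gas phase lies 7.8 kcal/mol under the calculated value.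

Let us walk through the kinds of energy for this one saddle point. Zero-point energy brings us to a 27.3 kcal/mol barrier above the separated molecules, in electronic energy with zero-point energy at ωB97M-V/def2-TZVP//B3LYP-D3(BJ)/def2-SVP in the gas phase. Going on to enthalpy, we write a 27.2 kcal/mol barrier above the separated molecules, in enthalpy at ωB97M-V/def2-TZVP//B3LYP-D3(BJ)/def2-SVP in the gas phase. The next line on the board is a 39.3 kcal/mol barrier above the separated molecules, in free energy (harmonic, 1 atm) at ωB97M-V/def2-TZVP//B3LYP-D3(BJ)/def2-SVP in the gas phase. Changing the treatment of the low modes, we arrive at a 41.1 kcal/mol barrier above the separated molecules, in free energy (low modes after Grimme, 1 atm) at ωB97M-V/def2-TZVP//B3LYP-D3(BJ)/def2-SVP in the gas phase. A standard state is the reference concentration of every dissolved species at which a free energy is quoted. Moving to that reference takes us to a 37.4 kcal/mol barrier above the separated molecules, in free energy (harmonic, 1 M) at ωB97M-V/def2-TZVP//B3LYP-D3(BJ)/def2-SVP in the gas phase. The last entry of this column is a 39.2 kcal/mol barrier above the separated molecules, in free energy (low modes after Grimme, 1 M) at ωB97M-V/def2-TZVP//B3LYP-D3(BJ)/def2-SVP in the gas phase.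

Next comes the level of theory. With the saddle point and the minima on both sides kept as optimised at B3LYP-D3(BJ)/def2-SVP, the barrier in electronic energy above the separated molecules in the gas phase comes to 15.7 kcal/mol at B3LYP-D3(BJ)/def2-SVP, 13.5 kcal/mol at B3LYP-D3(BJ)/6-31G(d), 22.0 kcal/mol at PBE0-D3(BJ)/def2-TZVP and 27.8 kcal/mol at ωB97M-V/def2-TZVP. We set each of the other two against the level of the geometries. In electronic energy in the gas phase, the change from B3LYP-D3(BJ)/def2-SVP to B3LYP-D3(BJ)/6-31G(d)//B3LYP-D3(BJ)/def2-SVP lowers the barrier, counted from the separated molecules, by 2.2 kcal/mol. In electronic energy in the gas phase, the change from B3LYP-D3(BJ)/def2-SVP to PBE0-D3(BJ)/def2-TZVP//B3LYP-D3(BJ)/def2-SVP raises the barrier, counted from the separated molecules, by 6.3 kcal/mol.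

Solvent goes on the board last. Going from the gas phase to a conductor-like polarizable continuum model of acetonitrile at B3LYP-D3(BJ)/def2-SVP, in electronic energy, lowers the barrier, counted from the separated molecules, by 1.3 kcal/mol. Staying with that solvent, going from the gas phase to the SMD (solvation model based on density) continuum model of acetonitrile at B3LYP-D3(BJ)/def2-SVP, in electronic energy, lowers the barrier, counted from the separated molecules, by 1.1 kcal/mol. Turning to the other solvent, going from the gas phase to a conductor-like polarizable continuum model of toluene at B3LYP-D3(BJ)/def2-SVP, in electronic energy, moves the barrier, counted from the separated molecules, by 0.6 kcal/mol: the two values count as about the same. Going from the gas phase to the SMD (solvation model based on density) continuum model of toluene at B3LYP-D3(BJ)/def2-SVP, in electronic energy, moves the barrier, counted from the separated molecules, by 0.2 kcal/mol: the two values count as about the same.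

We close on where the step leads. The path shows a reaction energy of -49.8 kcal/mol between the minima at the two ends of the path, in electronic energy at B3LYP-D3(BJ)/def2-SVP in the gas phase. The step has a reaction energy of -50.2 kcal/mol between the minima at the two ends of the path, in electronic energy at ωB97M-V/def2-TZVP//B3LYP-D3(BJ)/def2-SVP in the gas phase. We also write a reaction energy of -49.1 kcal/mol between the separate, relaxed molecules of the two sides, in electronic energy at ωB97M-V/def2-TZVP//B3LYP-D3(BJ)/def2-SVP in the gas phase. The blind forecast of -50.0 kcal/mol for the reaction energy in electronic energy between the separate, relaxed molecules of the two sides at ωB97M-V/def2-TZVP//B3LYP-D3(BJ)/def2-SVP in the gas phase lies 0.9 kcal/mol under the calculated value and counts as a hit.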